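The groups on the reacting atoms can be read from the drawing of the step, `C/[CH:9]=[C:5](\O)N[C:4](O)=[O:1]>>C[CH:9]1[O:1][C:4]2(O)N[C:5]21O`. The class of this step gathers steps that start from one molecule, drawn from a public data set and recomputed alike, in each of which, as here, a carbon-carbon bond forms, a carbon-oxygen bond forms, a carbon-carbon double bond becomes a single bond and a carbon-oxygen double bond becomes a single bond. Membership goes by the changing bonds and by which of them share an atom, not by what else the molecule bears; the largest member has 9 non-hydrogen atoms. The reactant is an open chain with a nitrogen at its centre; that nitrogen bears one hydrogen and links C4 to C5. C4 is the carbon of a carbamic acid unit and carries a hydroxyl group and the double bond to O1. C5, an enol carbon, carries a second hydroxyl group and the double bond to C9. C9 carries one hydrogen and a methyl group. Two bonds form in this one step: C4-C5 forms between the two carbons that the nitrogen links, and C9-O1 forms between the methyl-bearing alkene carbon and the carbonyl oxygen. C5-C9 drops to a single bond, and C4-O1 drops to a single bond. At the saddle point the reacting atoms form a ring of four atoms. The product is a bicycle whose two rings share the new bond C4-C5: a three-membered ring of C4, the nitrogen and C5, and a four-membered ring of C4, C5, C9 and O1. In it C4 and C5 are saturated carbons, each bearing a hydroxyl group, and O1 is a ring ether oxygen. Electronic energies in the gas phase, barriers from the minimum at the reactant end of the path; both levels on geometries from B3LYP-D3(BJ)/def2-SVP. This step's barrier reads 96.6 kcal/mol at B3LYP-D3(BJ)/def2-SVP and 92.7 kcal/mol at ωB97M-V/def2-TZVP, a move by -3.9 kcal/mol. Among the 118 steps of its class computed alike the median move is -2.7 kcal/mol; between -4.7 kcal/mol and -1.2 kcal/mol lie eight of ten: this step lies inside that span. The barrier at ωB97M-V/def2-TZVP of a next step computed alike is estimated by its barrier at B3LYP-D3(BJ)/def2-SVP with the class's median added, give or take 2.0 kcal/mol: it held in eight of ten or more of these steps. Left as it stands, this step's 96.6 kcal/mol at B3LYP-D3(BJ)/def2-SVP lies 3.9 kcal/mol from its barrier at ωB97M-V/def2-TZVP; once the median is added the distance is 1.2 kcal/mol (the sum: 93.9 kcal/mol): within the allowance. The 118 steps counted include this step.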